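`C[S@:2]([CH2:5][C:8](c1ccco1)=[CH2:6])=[O:4]>>C[S:2][O:4][CH2:6][C:8](c1ccco1)=[CH2:5]`

`COC(=O)C[C:8](=[CH2:6])[CH2:5][S@@:2](C)=[O:4]>>COC(=O)C[C:8]([CH2:6][O:4][S:2]C)=[CH2:5]`

Taken from left to right as drawn, each of the two reactions is a [2,3]-sigmatropic rearrangement of an allylic sulfoxide or selenoxide (the Mislow-Evans type).

Both reactions have the same working part. On the left-hand side stands a sulfoxide: sulfur S2 holds a methyl group and oxygen O4, and it is tied to the methylene carbon C5. C5 is joined to C8, and C8 has a double bond to the terminal methylene carbon C6. On the right-hand side the chain runs from the methyl group through S2, O4, C6 and C8 to C5, now the terminal methylene carbon. That side has the new bond C6-O4, and C5-S2 is gone. S2-O4 drops to a single bond, C6-C8 drops to a single bond, and C8-C5 rises to a double bond. The one group that changes between the two reactions is the group on C8. In the 2-furyl member it is a furan ring, bonded to C8 through the ring carbon next to the ring oxygen. In the (methoxycarbonyl)methyl member it is a methylene carbon carrying a methyl ester, which puts the ester carbonyl one carbon away from C8. On both sides of each reaction the group stands on C8, an atom whose bonds change, and next to C5 and C6.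

Only the level changes; the reaction energies stay electronic and in the gas phase; reactants and products keep the structures optimised at B3LYP-D3(BJ)/def2-SVP, at whichever level their energy is computed; either member's reaction energy is a difference between the reactant and the product, each at its lowest located minimum: right-hand side less left-hand side; lower means further towards the negative; at 1.0 kcal/mol or less apart, two reaction energies are too close to call.

The 2-furyl member has a reaction energy of -2.4 kcal/mol at M06-2X/def2-TZVP, the (methoxycarbonyl)methyl member one of -0.3 kcal/mol; the 2-furyl member's reaction energy is the lower of the two, by 2.1 kcal/mol.

For the reaction energy at ωB97M-V/def2-TZVP the calculation returns -0.2 kcal/mol for the 2-furyl member and 2.1 kcal/mol for the (methoxycarbonyl)methyl member: the 2-furyl member is lower in reaction energy by 2.3 kcal/mol.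

Subtracting the 2-furyl member's reaction energy from the (methoxycarbonyl)methyl member's gives the energy of a formal exchange: the (methoxycarbonyl)methyl member's reaction forwards, the 2-furyl member's backwards.

The step from M06-2X/def2-TZVP to ωB97M-V/def2-TZVP changes the reaction energy of the 2-furyl member by +2.2 kcal/mol and that of the (methoxycarbonyl)methyl member by +2.4 kcal/mol; that takes the difference from +2.1 kcal/mol to +2.3 kcal/mol: a change of 0.2 kcal/mol.

Within the class (155 counted pairs from 130 reactions), by size, reaction energies shift by 1.7 kcal/mol in the median and differences change by 0.3 kcal/mol; eight in ten differences change by no more than 0.5 kcal/mol; a lower member can be named at M06-2X/def2-TZVP in 96 pairs: at ωB97M-V/def2-TZVP the same member is lower in 83, the other in none, and the call is too close in 13; this pair is one of the pairs counted for the class.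

For a pair of the class that was not counted, estimate the difference at ωB97M-V/def2-TZVP by the one at M06-2X/def2-TZVP; eight times out of ten the two lie within 0.5 kcal/mol; in 83 of the 96 ranked pairs the lower member stays the same; for a single reaction energy the median shift is 1.7 kcal/mol: at least twice a difference's 0.3 kcal/mol; the 0.5 kcal/mol reflects how the differences scatter, not how accurate either level is.

This pair's own difference changes by 0.2 kcal/mol between the two settings, within the rule's 0.5 kcal/mol; at M06-2X/def2-TZVP as at ωB97M-V/def2-TZVP, the lower reaction energy belongs to the 2-furyl member.

How often such an estimate holds was counted on some computed cases of the class; for further cases it may hold less often.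

In solution an allylic sulfoxide is as a rule more stable than its sulfenate, so that rearrangement usually runs slightly uphill.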